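`[H]/[N:4]=[C:3](/C)[CH2:9][CH:2](O)[NH2:1]`

Six atoms form the ring of reacting atoms at the saddle point: N1, H1, N4, C3, C9 and C2. In the reactant `[H]/[N:4]=[C:3](/C)[CH2:9][CH:2](O)[NH2:1]` the imine nitrogen N4 is doubly bonded to C3, C3 is joined through the methylene C9 to C2, and C2 carries a hydroxyl group and the amino nitrogen N1, which holds H1.

What has to happen to reach `[H]/[N:1]=[CH:2]/O` and `C[C:3]([NH2:4])=[CH2:9]`? The new bond N4-H1 forms, N1-H1 breaks and C2-C9 breaks, and this splits the chain into two molecules. Around the ring, C2-N1 rises to a double bond, C9-C3 rises to a double bond and C3-N4 drops to a single bond. All six changes belong to this one step.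

The saddle point and the minima on both sides of it were optimised at B3LYP-D3(BJ)/def2-SVP; every other level enters as a single point on those geometries. As for the convention of the energies, barriers are counted from the minimum at the reactant end of the path; unless something else is named they are given in electronic energy, in the gas phase, at B3LYP-D3(BJ)/def2-SVP.

How does the barrier move when the level is changed, and in which direction? Take the dispersion term to begin with: at B3LYP-D3(BJ)/def2-SVP, in electronic energy, the D3(BJ) dispersion term lowers the barrier, counted from the minimum at the reactant end of the path, by 1.4 kcal/mol.

What does the change to the other named level do? Here, set against B3LYP-D3(BJ)/def2-SVP, M06-2X/def2-TZVP//B3LYP-D3(BJ)/def2-SVP raises the barrier, counted from the minimum at the reactant end of the path, by 5.7 kcal/mol, both in electronic energy in the gas phase.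

How high, then, is the climb at each of the three levels? The calculation gives the answer in the same order: the barrier in electronic energy above the minimum at the reactant end of the path in the gas phase, always with the saddle point and the minima on both sides as optimised at B3LYP-D3(BJ)/def2-SVP, comes to 38.6 kcal/mol at B3LYP-D3(BJ)/def2-SVP, 40.0 kcal/mol at B3LYP/def2-SVP and 44.3 kcal/mol at M06-2X/def2-TZVP.

What of the energy difference between the two ends of the path? For the geometry's own level the calculation gives a reaction energy of 8.0 kcal/mol in electronic energy between the minima at the two ends of the path at B3LYP-D3(BJ)/def2-SVP in the gas phase. With the dispersion term left out it gives a reaction energy of 6.5 kcal/mol in electronic energy between the minima at the two ends of the path at B3LYP/def2-SVP//B3LYP-D3(BJ)/def2-SVP in the gas phase. The third level yields a reaction energy of 9.6 kcal/mol in electronic energy between the minima at the two ends of the path at M06-2X/def2-TZVP//B3LYP-D3(BJ)/def2-SVP in the gas phase.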